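`C[C@H]1[C@H](C(=O)N(C)C)[C@@H:2]2[C:6](=O)[O:5][C@H:4]1[CH:9]=[CH:3]2`

Here are the two bonds that have to go, C2-C6 and C4-O5, and here is the reaction that breaks them: `C[C@H]1[C@H](C(=O)N(C)C)[C@@H:2]2[C:6](=O)[O:5][C@H:4]1[CH:9]=[CH:3]2>>O=[C:6]=[O:5].C[C@H]1[C@H](C(=O)N(C)C)[CH:2]=[CH:3][CH:9]=[CH:4]1`.

As drawn, from left to right, this step is a retro-Diels-Alder loss of carbon dioxide from the bicyclic adduct of a 2-pyrone and an alkene.

What stands on the left? You have one molecule, `C[C@H]1[C@H](C(=O)N(C)C)[C@H:2]2[CH:3]=[CH:9][C@@H:4]1[O:5][C:6]2=O`, with two bridgehead carbons, C2 and C4, each carrying one hydrogen. Three bridges of two atoms each join these carbons. In one bridge, C3 is bonded to C2 and C9 to C4, with a carbon-carbon double bond between C3 and C9. In the second, the carbonyl carbon C6 is bonded to C2 and the ring oxygen O5 to C4, while C6 and O5 are bonded to each other; this bridge is a cyclic ester link. The third bridge holds two saturated ring carbons: the one bonded to C2 carries the dimethylamide group, and the one bonded to C4 carries a methyl group.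

And on the right? You now have two molecules. The small one is carbon dioxide, made of C6, its carbonyl oxygen and O5. The other, `C[C@@H]1C=CC=C[C@H]1C(=O)N(C)C`, is a six-membered ring with two carbon-carbon double bonds.

Does any new bond join atoms that stood apart on the left? No, each change lies in a bond that is already there. C2-C3 rises to a double bond, and so does C9-C4. C3-C9 drops to a single bond. O5-C6 rises to a double bond.

One set of geometries, optimised at B3LYP-D3(BJ)/def2-SVP, serves both levels; the comparison is of electronic energies in the gas phase; by reaction energy is meant the difference between the separate, relaxed molecules of the two sides.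

For this step the calculation gives a reaction energy of -2.9 kcal/mol at B3LYP-D3(BJ)/def2-SVP and of -9.7 kcal/mol at B3LYP-D3(BJ)/def2-TZVP: a shift of -6.8 kcal/mol.

Over 384 counted steps of this class, the shift has its median at -6.7 kcal/mol; -7.5 kcal/mol to -6.2 kcal/mol holds eight of ten; this step is among those counted and lies inside that span.

For a further step of this class, its reaction energy at B3LYP-D3(BJ)/def2-SVP less 6.7 kcal/mol stands for the one at B3LYP-D3(BJ)/def2-TZVP; 0.8 kcal/mol is the margin (how far that span reaches from its median); such a margin covers the move from one level to the other and says nothing of the error left at the second.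

Applied to this step, the rule turns -2.9 kcal/mol into -9.6 kcal/mol (less 6.7 kcal/mol), against -9.7 kcal/mol at B3LYP-D3(BJ)/def2-TZVP; the two values lie 0.1 kcal/mol apart, inside the margin.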